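Trust nothing yet; look first at what is drawn: `O=C1CC[N+:8](=[CH2:1])[N-:7]1.C[C:3]([N+](=O)[O-])=[CH2:4]>>C[C@:3]1([N+](=O)[O-])[CH2:1][N:8]2CCC(=O)[N:7]2[CH2:4]1`. In the first partner, `[CH2:1]=[N+:8]1CCC(=O)[N-:7]1`, C1 is a methylene end joined by a double bond to N8, and N8 carries the formal positive charge. N7, bonded to N8, carries the formal negative charge and has the ring's carbonyl carbon as its other neighbour. That partner is a five-membered ring. In the second partner, `[CH2:4]=[C:3](C)[N+](=O)[O-]`, C3 bears a methyl group and a nitro group, and C4, the other atom of the double bond, is an unsubstituted methylene end.

As drawn, from left to right, this step is a 1,3-dipolar cycloaddition of an azomethine imine to an alkene.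

The product, `C[C@:3]1([N+](=O)[O-])[CH2:1][N:8]2CCC(=O)[N:7]2[CH2:4]1`, tells which bonds the drawing demands. C1-C3 forms and N7-C4 forms, so a ring closes through C1, C3, C4, N7 and N8. C1-N8 drops to a single bond, and C3-C4 drops to a single bond. The nitro group and the methyl group both stay on C3, and the carbonyl group stays beside N7. The drawing is silent on when each of these bonds changes and on how high the path runs; for that the calculation is needed.

By bond order is meant the Wiberg bond order in the IAO basis, by charge the IAO charge. Unless something else is named, an energy here is an electronic energy at B3LYP-D3(BJ)/def2-SVP in the gas phase and a barrier is counted from the complex of the two partners.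

Take the two pairs of atoms that must meet, C1 with C3 and N7 with C4. How far apart do they stand at the first point worth checking? Once 1% of the stretch of the path in which the bonds change lies behind, the electronic energy at B3LYP-D3(BJ)/def2-SVP in the gas phase has come to 2.0 kcal/mol above the complex of the two partners; C1-C3 measures 2.96 Å (bond order 0.03), N7-C4 measures 2.51 Å (0.09).

Where on the way does the transition state lie? 46% of the stretch of the path in which the bonds change lies before the transition state. How high does it stand? The climb comes out as a barrier of 10.0 kcal/mol above the complex of the two partners, in electronic energy at B3LYP-D3(BJ)/def2-SVP in the gas phase. Beside it stands a barrier of 12.3 kcal/mol above the complex of the two partners, in electronic energy at ωB97M-V/def2-TZVP//B3LYP-D3(BJ)/def2-SVP in the gas phase.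

C1-C3 and N7-C4 now need checking one at a time. Which of the two has come further at the transition state? At the transition state, C1-C3 is less advanced than N7-C4. And how far have the two forming bonds come at that point? At the transition state the two forming bonds stand, on average, at 36% of their change in bond order; under 40% counts as early and over 60% as late, so it is early; the per cent of the stretch measures something else, the place on the way.

Do C1-C3 and N7-C4 change together, or one after the other? Along the path N7-C4 changes before C1-C3. Where along the stretch does each reach its midpoint? N7-C4 is half changed at 47% of the stretch of the path in which the bonds change, and C1-C3 is half changed at 67% of that stretch. The path has a single stage.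

One more check on the same atoms: how long are C1-C3 and N7-C4 at a point near the close of the stretch? Once 97% of the stretch of the path in which the bonds change lies behind, the electronic energy at B3LYP-D3(BJ)/def2-SVP in the gas phase has come to 21.7 kcal/mol below the complex of the two partners; C1-C3 measures 1.63 Å (bond order 0.90), N7-C4 measures 1.49 Å (0.95). From the point at 97% of that stretch the energy has 8.9 kcal/mol yet to fall to the minimum at the product end of the path. Then comes a reaction energy of -30.6 kcal/mol between the minima at the two ends of the path, in electronic energy at B3LYP-D3(BJ)/def2-SVP in the gas phase.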